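`C1[C@@H]2N1C[C@@H:8]2[OH:6]>>[H][H].C1[C@@H]2N1C[C:8]2=[O:6]`

The reactant is a bicyclic amino alcohol: a three-membered ring and a four-membered ring share a nitrogen-carbon edge, and the four-membered ring carries a hydroxyl group on a carbon that also bears one hydrogen. The products are dihydrogen and the corresponding ketone. H6-H8 forms, C8-H8 breaks and O6-H6 breaks.

For the far side of the hydrogen loss, the product end of the path is one complex in which the product molecules lie side by side.

Reactant end of the path, transition state, product end: in that order, the Wiberg orders (IAO basis, at B3LYP-D3(BJ)/def2-SVP) of the bonds that change: H6-H8 0.00, 0.26, 1.00; C8-H8 0.94, 0.37, 0.00; O6-H6 0.87, 0.20, 0.00; O6-C8 0.98, 1.20, 1.89.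

O6-H6 is the bond of the hydroxyl group, and H6-H8 joins the hydroxyl hydrogen to the hydrogen on the neighbouring ring carbon. In the calculation, at the transition state O6-H6, which breaks, has gone through 77% of its change in bond order, the most among the bonds that form or break, and H6-H8, which forms, through 27%, the least.

In e, and once more in the order reactant end of the path, transition state, product end, the named atoms bear these IAO charges, at B3LYP-D3(BJ)/def2-SVP: H8 0.11, -0.07, -0.01; C8 0.08, 0.30, 0.36; O6 -0.53, -0.61, -0.38; H6 0.34, 0.36, 0.01.

H8 is the hydrogen drawn on the carbinol carbon of the four-membered ring, the oxygen-bearing centre. For this atom the computed picture is that the largest shift toward negative charge among the named atoms on the way to the transition state is H8's: 0.18 e.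

C8 is that carbinol carbon itself, bonded to O6, to a ring methylene group and to the bridgehead carbon. By the same charges, on the way to the transition state C8 has become more positive by 0.22 e: the largest such shift among the named atoms.

Signs left aside, there is more charge on the named atoms at the transition state than at the reactant end of the path or at the product end.

Added up over the changing bonds that end at one atom, the Wiberg orders at the reactant end of the path, at the transition state and at the product end come to: H8 (H6-H8 and C8-H8): 0.94, 0.63, 1.00, lowest at the transition state; C8 (C8-H8 and O6-C8): 1.92, 1.57, 1.89, lowest at the transition state.

The four reacting atoms H6, O6, C8 and H8 form a ring of four atoms at the transition state, and passing through it costs an 89.9 kcal/mol barrier in electronic energy above the minimum at the reactant end of the path at ωB97M-V/def2-TZVP//B3LYP-D3(BJ)/def2-SVP in the gas phase.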